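`N[O:4][C:8](N)=O.C/[CH:7]=[N:2]\O`

The bonds that have to be made or broken, or change order, are N2-C8, C7-O4, C8-O4 and C7-N2, and they lie in this reaction: `N[O:4][C:8](N)=O.C/[CH:7]=[N:2]\O>>C[CH:7]([N:2](O)[C:8](N)=O)[O:4]N`. The steps classed with this one are steps that start from two molecules, taken from a public data set and computed anew; they share one pattern of bonds with it: a carbon-nitrogen bond forms, a carbon-oxygen bond forms, a carbon-oxygen bond breaks and a carbon-nitrogen double bond becomes a single bond. Of a structure only the changing bonds, and which of them have an atom in common, decide on membership; 10 non-hydrogen atoms is the largest member's size.

What are the two molecules? One is a carbamate: the carbonyl carbon C8 bears an amino group, a doubly bonded oxygen and O4, and O4 carries a further amino group. The other is acetaldehyde oxime: C7 bears a methyl group and a hydrogen and is doubly bonded to N2, and N2 carries a hydroxyl group.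

Which bonds change, and between which atoms? N2-C8 forms, between the oxime nitrogen and the carbonyl carbon. C7-O4 forms, between the oxime carbon and the carbamate oxygen. C8-O4 breaks in the same step, and C7-N2 drops to a single bond. At the saddle point the reacting atoms N2, C8, O4 and C7 form a ring of four atoms.

What is new in the product? C7 is now a saturated carbon bearing O4 and N2. N2 is now a nitrogen with three single bonds: to C7, to C8 and to its hydroxyl oxygen. O4 links C7 to its amino group, and C8 is a carbonyl carbon bearing two nitrogens.

B3LYP-D3(BJ)/def2-SVP for energies, geometries and harmonic frequencies alike, ideal gases at 298.15 K and 1 atm each; in this class two molecules meet at the saddle point, and barriers count from the separated molecules. Zero-point energy, thermal enthalpy and entropy all change on the way up; the first two changes, and minus the temperature times the third, make the electronic barrier a free energy of activation. In electronic energy the barrier is 40.9 kcal/mol, in free energy 55.1 kcal/mol: this step's correction comes to +14.2 kcal/mol. Taken alone the entropy term amounts to +14.8 kcal/mol; joining two freely moving molecules into one unit at the saddle point trades translation and rotation for vibration. 65 of this class's steps give a median correction of +12.3 kcal/mol; their middle four fifths span +10.7 kcal/mol to +14.0 kcal/mol; the step told here lies over that range. Adding 12.3 kcal/mol to the electronic barrier of each of these steps gave the one in free energy to within 1.7 kcal/mol in at least four cases in five: the margin to keep. Here: 53.2 kcal/mol by the sum, 55.1 kcal/mol by the calculation: 1.9 kcal/mol apart, outside the margin. With the geometries unchanged, a better level, ωB97M-V/def2-TZVP, gives this step an electronic barrier of 49.0 kcal/mol.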